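Bonds to track in `COC(=O)c1ccc([C:3]#[CH:1])cc1.C1CO[BH:8]O1>>COC(=O)c1ccc([C:3](=[CH2:1])[B:8]2OCCO2)cc1`: C3-B8 forms, C1-H8 forms, B8-H8 breaks. C3-C1 is drawn triple on the left and double on the right. Reading the labels carefully: C3 is the alkyne carbon on the benzene ring and C1 is the terminal one, so boron ends up on the ring-bearing carbon and the hydrogen ends up on the terminal carbon, which becomes a methylene end. The ester group stands para to the alkyne and takes no part in the drawn changes. The borane's ring has five atoms, two of them oxygen, and it is intact on both sides.

As drawn, from left to right, this step is a hydroboration of an alkyne by a free monomeric borane, boron and hydrogen adding to one side over four centres.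

Geometry note for later: the saddle point and the minima on both sides were optimised at B3LYP-D3(BJ)/def2-SVP, and each other level here is a single point on those geometries. Open questions for this one saddle point. How high is it? What does going to each other level do to that barrier, and in which direction? What is the reaction energy at each level? Convention for these notes: here the level is B3LYP-D3(BJ)/def2-SVP in the gas phase, energies are told in electronic energy and a barrier is measured from the separated molecules, save where something else is named.

Shifts come before absolute values in these notes. Start with a level that shares its functional with the next one. Set against B3LYP-D3(BJ)/def2-SVP, M06-2X/6-31G(d)//B3LYP-D3(BJ)/def2-SVP raises the barrier, counted from the separated molecules, by 1.5 kcal/mol; both barriers are in electronic energy in the gas phase. The next level keeps that functional and swaps the basis set. Set against B3LYP-D3(BJ)/def2-SVP, M06-2X/6-311+G(d,p)//B3LYP-D3(BJ)/def2-SVP raises the barrier, counted from the separated molecules, by 3.2 kcal/mol; both barriers are in electronic energy in the gas phase. Now the basis set stays and the functional changes. Set against B3LYP-D3(BJ)/def2-SVP, ωB97X-D/6-311+G(d,p)//B3LYP-D3(BJ)/def2-SVP raises the barrier, counted from the separated molecules, by 3.1 kcal/mol; both barriers are in electronic energy in the gas phase. The last one has another functional and another basis set. Set against B3LYP-D3(BJ)/def2-SVP, PBE0-D3(BJ)/def2-TZVP//B3LYP-D3(BJ)/def2-SVP lowers the barrier, counted from the separated molecules, by 1.7 kcal/mol; both barriers are in electronic energy in the gas phase.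

Now the barriers themselves, in the same order of levels, with the reference in front. The geometry's own level comes with a barrier of 30.6 kcal/mol above the separated molecules, in electronic energy at B3LYP-D3(BJ)/def2-SVP in the gas phase. The first single point has a barrier of 32.1 kcal/mol above the separated molecules, in electronic energy at M06-2X/6-31G(d)//B3LYP-D3(BJ)/def2-SVP in the gas phase. The second has a barrier of 33.8 kcal/mol above the separated molecules, in electronic energy at M06-2X/6-311+G(d,p)//B3LYP-D3(BJ)/def2-SVP in the gas phase. The third has a barrier of 33.7 kcal/mol above the separated molecules, in electronic energy at ωB97X-D/6-311+G(d,p)//B3LYP-D3(BJ)/def2-SVP in the gas phase. The fourth has a barrier of 28.9 kcal/mol above the separated molecules, in electronic energy at PBE0-D3(BJ)/def2-TZVP//B3LYP-D3(BJ)/def2-SVP in the gas phase.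

The reaction energies get their own paragraph, again in that order. For the geometry's own level I note a reaction energy that comes to -51.2 kcal/mol between the separate, relaxed molecules of the two sides, in electronic energy at B3LYP-D3(BJ)/def2-SVP in the gas phase. The first single point has a reaction energy that comes to -50.2 kcal/mol between the separate, relaxed molecules of the two sides, in electronic energy at M06-2X/6-31G(d)//B3LYP-D3(BJ)/def2-SVP in the gas phase. The second has a reaction energy that comes to -47.5 kcal/mol between the separate, relaxed molecules of the two sides, in electronic energy at M06-2X/6-311+G(d,p)//B3LYP-D3(BJ)/def2-SVP in the gas phase. The third has a reaction energy that comes to -49.5 kcal/mol between the separate, relaxed molecules of the two sides, in electronic energy at ωB97X-D/6-311+G(d,p)//B3LYP-D3(BJ)/def2-SVP in the gas phase. The fourth has a reaction energy that comes to -51.4 kcal/mol between the separate, relaxed molecules of the two sides, in electronic energy at PBE0-D3(BJ)/def2-TZVP//B3LYP-D3(BJ)/def2-SVP in the gas phase.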